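`c1coc(/[CH:7]=[CH:5]/[CH:6]=[CH2:3])c1.FC(F)[CH:1]=[O:8]`

Both reactions use the same aldehyde, `[O:8]=[CH:1]C(F)F`, and the same chain of four diene carbons, running C3, C6, C5, C7. In both, the aldehyde carbon C1 bonds to the methylene end C3, the aldehyde oxygen O8 bonds to C7, and a six-membered ring closes. C3-C1 and C7-O8 are the new bonds. C1-O8 drops to a single bond, as do C3-C6 and C5-C7, while C6-C5 rises to a double bond. The 2-furyl member runs as `c1coc(/[CH:7]=[CH:5]/[CH:6]=[CH2:3])c1.FC(F)[CH:1]=[O:8]>>FC(F)[C@H:1]1[CH2:3][CH:6]=[CH:5][C@H:7](c2ccco2)[O:8]1`, and the methylthio member as `CS/[CH:7]=[CH:5]/[CH:6]=[CH2:3].FC(F)[CH:1]=[O:8]>>CS[C@H:7]1[CH:5]=[CH:6][CH2:3][C@H:1](C(F)F)[O:8]1`.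

What differs is the group on C7: a 2-furyl ring in one reaction, a methylthio group in the other. C7 is itself an atom that takes on a new bond, C7-O8. The change therefore sits directly on a reacting atom. How high is the barrier with each group?

Energies are given in electronic energy at ωB97M-V/def2-TZVP//B3LYP-D3(BJ)/def2-SVP in the gas phase and a barrier is counted from the separated molecules, unless something else is named. In the calculation, from the 2-furyl member to the methylthio member the barrier in electronic energy above the separated molecules at ωB97M-V/def2-TZVP//B3LYP-D3(BJ)/def2-SVP in the gas phase goes down by 3.6 kcal/mol, from 17.1 kcal/mol to 13.5 kcal/mol.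

What do the two new bonds look like at each transition state? The bond to ask about now is C7-O8, on the carbon that carries the changed group, and then C3-C1 at the other end of the chain. The bond orders are of Wiberg's kind, in the IAO basis, at B3LYP-D3(BJ)/def2-SVP. How does C7-O8 stand against C3-C1 in the 2-furyl member? Here, at the transition state of the 2-furyl member, C7-O8 is less advanced than C3-C1. And with the methylthio group? There, at the transition state of the methylthio member, C3-C1 is further along than C7-O8.

How do the two members compare in progress along the path? The transition state is early in both members. Bond by bond, the two members are about the same in the mean share of their change in bond order that the two forming bonds have made, the share of its change in bond order that C3-C1 has made, the share of its change in bond order that C7-O8 has made and the synchronicity, all at the transition state.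

Where does each reaction end? Both products hold the six-membered ring, with the varied group on C7 next to the ring oxygen O8. With the ring closed, the reaction energy in electronic energy between the separate, relaxed molecules of the two sides at ωB97M-V/def2-TZVP//B3LYP-D3(BJ)/def2-SVP in the gas phase for the 2-furyl member, -30.6 kcal/mol, is higher than that for the methylthio member, -36.4 kcal/mol.

What does the method that gave the geometries show for the two members? There, the barrier in electronic energy above the separated molecules at B3LYP-D3(BJ)/def2-SVP in the gas phase for the 2-furyl member, 10.9 kcal/mol, is higher than that for the methylthio member, 6.7 kcal/mol.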